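Exam question: in the reaction `Br[C:1]#[N+:5][O-:2].C=CCOC(=O)[CH:3]=[CH2:6]>>C=CCOC(=O)[C@@H:3]1[C:1](Br)=[N:5][O:2][CH2:6]1`, which bonds change, and how high is the barrier of this step?

The ring of atoms in which the bonds change has five members at the saddle point: C1, N5 and O2 come from `[O-][N+]#CBr`, and C3 and C6 come from `C=CCOC(=O)C=C`.

Take the first partner. It is a nitrile oxide: C1 carries the bromine and is joined to N5 by a triple bond, and N5 is joined to O2 by a single bond. As drawn, N5 bears a formal positive charge and O2 a formal negative charge. The chain of three atoms has two ends, C1 and O2, and each of them takes a new bond.

The second partner is an ester of acrylic acid with an allyl group on the oxygen. Its reacting double bond is C3-C6: C3 carries the ester group and one hydrogen, and C6 is a methylene end. The other carbon-carbon double bond, in the allyl group, is drawn unchanged in the product and takes no part in the step.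

Now join the ends as the product is drawn. C1 bonds to C3, the carbon with the ester group, and O2 bonds to C6, the methylene end. Two bonds form: C1-C3 and O2-C6. C1-N5 drops to a double bond, and C3-C6 drops to a single bond. The bromine stays on C1, which has three neighbours in the product: the bromine, N5 and C3. C3 keeps its hydrogen and its ester group and is a stereocentre in `C=CCOC(=O)[C@H]1CON=C1Br`. That product as drawn holds a ring of five atoms, in which nitrogen and oxygen stand side by side, and it carries no formal charges. Both new bonds belong to the same step, with one saddle point between the complex of the partners and the product. What remains is the height of that saddle point.

No structure was relaxed in a solvent: each number there rests on single points at the gas-phase geometries and is set against the gas phase; energies are electronic, at B3LYP-D3(BJ)/def2-SVP, the barrier counted from the complex of the two partners; 0.5 kcal/mol or less counts as about the same. For this step the calculation finds a barrier of 10.8 kcal/mol in the gas phase. In acetonitrile the conductor-like model lowers the barrier by 0.3 kcal/mol and SMD lowers it by 1.3 kcal/mol: the first counts as about the same as in the gas phase. In toluene the conductor-like model lowers the barrier by 0.2 kcal/mol and SMD lowers it by 0.8 kcal/mol: the first counts as about the same as in the gas phase. In the conductor-like model the barrier comes out about the same in acetonitrile and in toluene: 0.1 kcal/mol apart. By charge is meant the IAO charge. The labelled atoms are, as drawn, the bromine-bearing carbon C1, the nitrogen N5 and the oxygen O2 of the nitrile oxide, with the ester-bearing carbon C3 and the methylene carbon C6 of the alkene; at them C1-C3 and O2-C6 form, C1-N5 drops to a double bond and C3-C6 drops to a single bond. At the transition state the labelled atoms bear 0.24 e less charge, signs aside, than at the reactant end of the path. In every 100 steps computed alike whose labelled atoms bear over 0.10 e less charge, signs aside, at the transition state, acetonitrile in the conductor-like model lowers the barrier in 31, raises it in 33 and leaves it about the same in 36: this step belongs to the 36 with about the same barrier; in SMD acetonitrile lowers this step's barrier.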